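`CN(C)C(=O)[C@@H:2]1[CH2:3][O:1][C:7]1=O`

A dimethylamide group sits on C2 of the four-membered ring in `CN(C)C(=O)[C@@H:2]1[CH2:3][O:1][C:7]1=O`, attached through its carbonyl carbon; C2 also carries one hydrogen and is drawn as a stereocentre. Within the ring, C2 is bonded to C7, the ring carbonyl carbon, and to C3, a methylene carbon. The ring oxygen O1 links C3 to C7. The right-hand side of the step holds two molecules, `CN(C)C(=O)[CH:2]=[C:7]=O` and `[CH2:3]=[O:1]`. The step drawn here, read from left to right, is a [2+2] cycloreversion of a beta-lactone to a ketene and a carbonyl compound.

The ketene is built on C2 and C7. Its C2 bears the dimethylamide group and one hydrogen and is no stereocentre, and its C7 carries two double bonds, one to C2 and one to the carbonyl oxygen. The second product is formaldehyde, made up of C3 with its two hydrogens and O1. Two ring bonds break, C2-C3 and O1-C7. C2-C7 rises to a double bond, and C3-O1 rises to a double bond. No atom pair on the product side was unbonded in the ring, and what is new there is these two double bonds. Apart from hydrogen and the carbonyl oxygen, the dimethylamide group is the one substituent on the four ring atoms.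

A reaction energy is the difference between the separate, relaxed molecules of the two sides; electronic energies in the gas phase are used throughout; both levels are run on one set of geometries, from B3LYP-D3(BJ)/def2-SVP. For this step the calculation gives a reaction energy of 30.4 kcal/mol at B3LYP/def2-SVP and of 34.5 kcal/mol at B3LYP-D3(BJ)/def2-SVP, a shift of +4.1 kcal/mol. In this class, with 167 steps counted, shifts run from +3.8 kcal/mol to +6.6 kcal/mol in eight cases of ten, with a median of +5.4 kcal/mol; among those counted, this step lies inside that span. With a further step of this class in hand, its reaction energy at B3LYP/def2-SVP plus 5.4 kcal/mol stands for the one at B3LYP-D3(BJ)/def2-SVP; 1.6 kcal/mol is the margin (how far that span reaches from its median); the margin is on the shift between the two levels alone, not on how accurate either level is. This step by the rule: 30.4 kcal/mol plus 5.4 kcal/mol comes to 35.8 kcal/mol, where B3LYP-D3(BJ)/def2-SVP gives 34.5 kcal/mol, a gap of 1.3 kcal/mol, inside the margin.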